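What sits on and next to the reacting atoms? You can read that straight off the drawing: `O=C(C(F)(F)F)[C:1]1=[CH:8][C@H:3]2CC[C@@H:6]1[C:4]2=[O:7]>>[O+:7]#[C-:4].O=C(C(F)(F)F)[C:1]1=[CH:6]CC[CH:3]=[CH:8]1`. As drawn, from left to right, this step is a cheletropic loss of carbon monoxide from a cyclic ketone to a diene. Start with C4, a carbonyl carbon double-bonded to O7. Its only other neighbours are C3 and C6, and it forms a one-carbon bridge between them. Each of these two bridgehead carbons carries one hydrogen and one methylene of a two-carbon chain. And what lies on their other side? C3 is bonded to C8, which carries one hydrogen. C6 is bonded to C1, which carries the trifluoroacetyl group. C1 and C8 are joined by a double bond. Which bonds change? C3-C4 breaks and C6-C4 breaks, and C4 leaves with O7 as `[C-:4]#[O+:7]`, drawn with a triple bond, a negative formal charge on C4 and a positive one on O7. In the other product, `O=C([C:1]1=[CH:6]CC[CH:3]=[CH:8]1)C(F)(F)F`, you see a six-membered ring: C3-C8 rises to a double bond, C1-C6 rises to a double bond, and C8-C1 drops to a single bond. Nothing was optimised in a solvent model: the gas-phase geometries are kept, and the energy in such a model is computed on them as they are; the barriers told here are electronic energies, all at B3LYP-D3(BJ)/def2-SVP; barriers are heights above the reactant at its lowest located minimum. From the gas phase to a conductor-like polarizable continuum model of toluene this step's barrier goes from 31.9 kcal/mol to 32.6 kcal/mol, and the shift is +0.7 kcal/mol. Taking the 453 counted steps of the class together, the shift of the barrier has +1.1 kcal/mol as its median and +0.6 kcal/mol to +1.4 kcal/mol as the span of eight in ten; this step belongs to those counted and lies within that span. As for a further step of this class, the estimate of the barrier in the conductor-like model of toluene is the value in the gas phase plus 1.1 kcal/mol, in most cases within 0.5 kcal/mol, the farthest that the span runs from its median; that margin is on the change of medium alone. Worked through for this step, 31.9 kcal/mol plus 1.1 kcal/mol equals 33.0 kcal/mol; the barrier computed in the conductor-like model of toluene is 32.6 kcal/mol; the gap, 0.4 kcal/mol, lies inside the margin; without the 1.1 kcal/mol of the rule the gap is 0.7 kcal/mol.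

How often such an estimate holds was counted on some computed cases of the class; for further cases it may hold less often.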